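Seeing `CC[C:6]#[N+:7][N-:1]C.COC[C:5](C)=[CH2:4]>>CC[C:6]1=[N:7][N:1](C)[CH2:4][C@:5]1(C)COC`, the forecaster reasoned that the chain of C6, N7 and N1 would add by its two ends across the double bond between C5 and C4. As drawn, from left to right, this step is a 1,3-dipolar cycloaddition of a nitrile imine to an alkene. Partner A is `CC[C:6]#[N+:7][N-:1]C`, which bears N1, C6 and N7, and partner B is `[CH2:4]=[C:5](C)COC`, which bears C4 and C5. In partner A, N7 stands between C6 and N1 and bears the formal positive charge, N1 bears the formal negative charge and a methyl group, and C6 bears an ethyl group. In partner B, C5 bears a methyl group and a methoxymethyl group, while C4 is a bare methylene end. Two bonds form, C6-C5 and N1-C4, and a ring of five atoms closes. The triple bond between C6 and N7 is drawn double in the product, and the double bond between C5 and C4 is drawn single.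

The forecaster judged that the ethyl group and the methyl group of partner A would do little to its electronics. It reasoned that partner B was essentially unactivated, with only weakly donating groups. The forecaster concluded that no strong push-pull pairing would be at work. The barrier should then sit in an ordinary range. The forecaster expected the new quaternary centre at C5 and the entropy lost on combining two molecules to push it upward. The forecaster reasoned that C5 would be the harder carbon to reach, so that C6-C5 should stay the longer forming bond and N1-C4 the shorter. Both distances should stay large at the transition state. The forecaster pictured an early transition state, with little of the new bonding in place.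

The energies come next. The setting, unless another is named: free energy (harmonic, 1 M), B3LYP-D3(BJ)/def2-TZVP//B3LYP-D3(BJ)/def2-SVP, the gas phase, with a barrier measured from the separated molecules. The climb has two parts, the bending of each molecule into its transition-state shape and the attraction between the bent molecules. The 10.8 kcal/mol of electronic energy to distort partner A, the 5.6 kcal/mol of electronic energy to distort partner B and the electronic interaction energy of -12.7 kcal/mol between them add up to the barrier of 3.7 kcal/mol in electronic energy above the separated molecules at B3LYP-D3(BJ)/def2-SVP in the gas phase. The calculation arrives at a barrier that comes to 18.3 kcal/mol above the separated molecules, in free energy (harmonic, 1 M) at B3LYP-D3(BJ)/def2-TZVP//B3LYP-D3(BJ)/def2-SVP in the gas phase. The blind forecast of 24.0 kcal/mol for the barrier in free energy (harmonic, 1 M) above the separated molecules at B3LYP-D3(BJ)/def2-TZVP//B3LYP-D3(BJ)/def2-SVP in the gas phase came out 5.7 kcal/mol too high. The whole step comes with a -39.2 kcal/mol reaction energy between the separate, relaxed molecules of the two sides, in free energy (harmonic, 1 M) at B3LYP-D3(BJ)/def2-TZVP//B3LYP-D3(BJ)/def2-SVP in the gas phase.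

The geometry of the ring bonds is the next question. The path ends with C6-C5 at 1.54 Å at the product end of the path and passes through C6-C5 at 2.36 Å at the transition state. The forecast of 2.32 Å for C6-C5 came out 0.04 Å too short, which counts as a hit. The other new bond appears as N1-C4 at 1.46 Å at the product end of the path and as N1-C4 at 2.37 Å at the transition state. The forecast of 2.27 Å for N1-C4 came out 0.10 Å too short, which counts as a hit.

What of the electrons at this point? Charges are IAO charges and bond orders are Wiberg bond orders in the IAO basis, at B3LYP-D3(BJ)/def2-SVP. Among the frontier orbitals, the gap from the HOMO of partner B to the LUMO of partner A at B3LYP-D3(BJ)/def2-SVP, 6.8 eV, is larger than the gap from the HOMO of partner A to the LUMO of partner B at B3LYP-D3(BJ)/def2-SVP, 5.9 eV. Partner A has given up 0.06 e of charge at the transition state, and partner B has taken up 0.06 e of charge at the transition state. The atom C6 carries a charge of -0.07 e on C6 at the reactant end of the path and a charge of 0.01 e on C6 at the transition state, and N1 carries a charge of -0.27 e on N1 at the reactant end of the path and a charge of -0.21 e on N1 at the transition state.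

How far the bonding has come is read from the bond orders. The optimised structure has a C6-C5 bond order of 0.23 and an N1-C4 bond order of 0.24. Within the ring it also has a C6-N7 bond order of 2.08, a C5-C4 bond order of 1.64 and an N7-N1 bond order of 1.43. The step shows a synchronicity of 0.99 at the transition state, and at the transition state, C6-C5 and N1-C4 are about equally far along. The two forming bonds have made 24% of their change in bond order on average at the transition state. The path has a single stage. The blind forecast that the transition state would be early holds: this is an early transition state. For steps of this kind the more reliable ωB97M-V/def2-TZVP puts the reaction energy about 12 kcal/mol lower than B3LYP-D3(BJ)/def2-TZVP does, which would make it about -51 kcal/mol in free energy for this step.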